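Which bonds have to be made and broken in `C[Si](C)(C)C[CH2:4][C:7][O:9]C>>C[Si](C)(C)C/[CH:4]=[CH:7]/[O:9]C`? As drawn, from left to right, this step is a 1,2-shift of hydrogen in a singlet carbene. The bond to make is H4-C7, and the bond to break is H4-C4. C4-C7 rises to a double bond in the same step. Each side is a single neutral molecule, and the two molecules are isomers. The reactant is a carbene whose divalent carbon, C7, bears a methoxy group through O9 and has no hydrogen. C4 is a methylene carbon: it has two hydrogens, H4 being one of them, and it carries a trimethylsilylmethyl group, with the silicon atom one carbon away from C4. The product is an enol ether, a methyl ether of an alkene. In it, C4 and C7 each bear one hydrogen, and the hydrogen on C7 is H4. The double bond is drawn trans, with the methoxy group and the trimethylsilylmethyl group on opposite sides. The class is one in which one molecule becomes another; both reaction energies are taken between the reactant and the product, each at its lowest located minimum, the reactant side's energy being taken off the product side's; energies, geometries and harmonic frequencies alike come from B3LYP-D3(BJ)/def2-SVP, gas phase; each species counts as an ideal gas at 1 atm, 298.15 K. This step's reaction energy is -51.5 kcal/mol in electronic energy and -50.0 kcal/mol in free energy: a correction of +1.5 kcal/mol. Over all 14,077 computed steps in which one molecule becomes another, whatever their class, none larger than 26 non-hydrogen atoms, the middle one of the corrections is 0.0 kcal/mol; four in five stay between -1.7 kcal/mol and +2.8 kcal/mol; for a step whose class is not counted, that gives: the electronic reaction energy as it stands, margin 2.8 kcal/mol. For the 117 steps counted in this class alone the correction has a median of +1.7 kcal/mol and spans +0.3 kcal/mol to +2.8 kcal/mol in four cases of five; this step lies inside that range. Knowing the class sharpens the estimate: add 1.7 kcal/mol to the electronic reaction energy of a further step to reach the one in free energy, margin 1.4 kcal/mol (how far that range reaches from its median); what the margin covers is the correction's spread, not the error of a reaction energy. Here the rule by the count of molecules leaves -51.5 kcal/mol as it stands, and the calculation gives -50.0 kcal/mol: a gap of 1.5 kcal/mol, inside that rule's margin of 2.8 kcal/mol. By the class's median, -51.5 kcal/mol plus 1.7 kcal/mol, the estimate for this step is -49.8 kcal/mol: a gap of 0.2 kcal/mol to the computed -50.0 kcal/mol, inside the class's margin of 1.4 kcal/mol; here the class's rule comes nearer.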